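Where between the two reactants and the product does the saddle point of this step lie? The drawn reaction is `C[C:8]1=[N+:2]([O-:5])CCC1.C[N:1]=[CH2:7]>>C[C@@:8]12CCC[N:2]1[O:5][CH2:7][N:1]2C`. As drawn, from left to right, this step is a 1,3-dipolar cycloaddition of a nitrone to an imine. Partner A is `C[C:8]1=[N+:2]([O-:5])CCC1`, which bears N2, O5 and C8, and partner B is `[CH2:7]=[N:1]C`, which bears N1 and C7. Partner A is a five-membered ring with a methyl group on the carbon of its carbon-nitrogen double bond. In partner A, N2 bears the positive formal charge and O5 the negative one. In partner B, N1 carries a methyl group and C7 is a methylene end. Two bonds must form, C8-N1 and O5-C7. In the drawing, C8-N2 drops to a single bond, and N1-C7 drops to a single bond as well. The product holds two five-membered rings that share one bond.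

Which partner gives up electrons as they meet? Among the frontier orbitals, the gap from the HOMO of partner A to the LUMO of partner B at B3LYP-D3(BJ)/def2-SVP, 5.2 eV, is smaller than the gap from the HOMO of partner B to the LUMO of partner A at B3LYP-D3(BJ)/def2-SVP, 6.7 eV. The next question concerns the geometry of the encounter. The transition state has the exo shape. The optimised structure has C8-N1 at 2.11 Å and O5-C7 at 1.87 Å at the transition state, and its vibrations include a single imaginary frequency of 470i cm-1. The product end of the path has a C8-N1 distance of 1.48 Å at the product end of the path and an O5-C7 distance of 1.43 Å.

How far has the bonding changed at that structure? Here, by bond order is meant the Wiberg bond order in the IAO basis, by charge the IAO charge, at B3LYP-D3(BJ)/def2-SVP. The new bonds appear with C8-N1 with a bond order of 0.39 at the transition state and O5-C7 with a bond order of 0.51. The drawn double bonds appear with C8-N2 with a bond order of 1.31 and N1-C7 with a bond order of 1.44. In the charges, partner A has given up 0.11 e of charge at the transition state. On average the two forming bonds stand at 47% of their change in bond order at the transition state. The saddle point is central. Does an intermediate interrupt the path? In the calculation, along the path the bonds change in one stage.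

Now the energies: unless something else is named, an energy here is an electronic energy at ωB97M-V/def2-TZVP on geometries from B3LYP-D3(BJ)/def2-SVP in the gas phase, and a barrier is counted from the separated molecules. How high is the climb? The calculation gives a barrier in electronic energy above the separated molecules at ωB97M-V/def2-TZVP//B3LYP-D3(BJ)/def2-SVP in the gas phase that comes to 14.5 kcal/mol. The step closes with a reaction energy of -22.3 kcal/mol in electronic energy between the separate, relaxed molecules of the two sides at ωB97M-V/def2-TZVP//B3LYP-D3(BJ)/def2-SVP in the gas phase.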